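`CC(C)/[CH:6]=[S+:8]/[O-:4].C[C:1](C(F)(F)F)=[CH2:5]>>CC(C)[C@@H:6]1[S:8][O:4][C@@:1](C)(C(F)(F)F)[CH2:5]1`

`CC(C)/[CH:6]=[S+:8]/[O-:4].C[C:1](C1CC1)=[CH2:5]>>CC(C)[C@H:6]1[S:8][O:4][C@:1](C)(C2CC2)[CH2:5]1`

Each of the two reactions drawn here, read from left to right, is a 1,3-dipolar cycloaddition of a sulfine (a thiocarbonyl oxide) to an alkene.

The single change: the group on C1 is trifluoromethyl in the trifluoromethyl member and cyclopropyl in the cyclopropyl member. That group sits directly on a reacting atom, C1 being one of the two alkene carbons and the one that takes a new bond to oxygen. Everything else in the two drawings is shared. The dipole is the same molecule in both: a sulfine with C6 double-bonded to S8 and S8 single-bonded to O4, drawn with a positive charge on S8 and a negative charge on O4. C6 carries an isopropyl group and one hydrogen. In the alkene, C1 also carries a methyl group, and its double bond goes to C5, a methylene end. Two bonds form in each reaction: C6-C5 and O4-C1. No bond breaks outright as drawn; C6-S8 drops to a single bond, and C5-C1 drops to a single bond. The charges on S8 and O4 are gone in the products. Each product is a saturated five-membered ring running C6, S8, O4, C1, C5 and back to C6, with the isopropyl group on C6 and the methyl group plus the varied group on C1.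

The geometries come from B3LYP-D3(BJ)/def2-SVP for both levels; two barriers that lie 1.0 kcal/mol or less apart count as too close to call; both members' barriers are counted from the separated molecules; all barriers here are electronic energies in the gas phase.

For the trifluoromethyl member the barrier at B3LYP-D3(BJ)/def2-SVP is 6.9 kcal/mol, for the cyclopropyl member it is 6.0 kcal/mol: 0.9 kcal/mol apart, and so too close to call.

At B3LYP-D3(BJ)/def2-TZVP the barrier is 16.3 kcal/mol for the trifluoromethyl member and 14.0 kcal/mol for the cyclopropyl member: the cyclopropyl member has the lower one, by 2.3 kcal/mol.

From B3LYP-D3(BJ)/def2-SVP to B3LYP-D3(BJ)/def2-TZVP the trifluoromethyl member's barrier moves by +9.4 kcal/mol and the cyclopropyl member's by +8.0 kcal/mol: the gap (the cyclopropyl member's barrier less the trifluoromethyl member's) goes from -0.9 kcal/mol to -2.3 kcal/mol and so moves by 1.4 kcal/mol.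

Taking the counted pairs of the class together, 436 pairs of 356 reactions, a single barrier moves by a median of 9.1 kcal/mol, the gap of a pair by a median of 0.9 kcal/mol, signs left aside; eight of ten gaps keep within 1.5 kcal/mol; the order that is called at B3LYP-D3(BJ)/def2-SVP, in 297 pairs, stands at B3LYP-D3(BJ)/def2-TZVP in 243, is turned round in none and is too close to call in 54; the count holds this pair too.

Where a further pair of the class comes in, take the gap at B3LYP-D3(BJ)/def2-SVP as the estimate of the gap at B3LYP-D3(BJ)/def2-TZVP, usually to within 1.5 kcal/mol; the barriers themselves move at least twice as far: 9.1 kcal/mol in the median against 0.9 kcal/mol; these numbers leave aside how near either level comes to the truth.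

Worked on this pair: a move of 1.4 kcal/mol, within the 1.5 kcal/mol that eight of ten keep; and an order that cannot be called at B3LYP-D3(BJ)/def2-SVP is called at B3LYP-D3(BJ)/def2-TZVP: the lower barrier is the cyclopropyl member's.

How often such an estimate holds was counted on some computed cases of the class; for further cases it may hold less often.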